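`C[C:6](C)=[N:4][N:7](C)[CH2:3]C`

C3-N4 and C3-N7 are the two bonds to watch, one to be made and one to be broken, in this reaction: `C[C:6](C)=[N:4][N:7](C)[CH2:3]C>>C[C:6](C)=[N+:4]([N-:7]C)[CH2:3]C`. The steps classed with this one are steps that start from one molecule, taken from two public data sets and computed anew; they share one pattern of bonds with it: a carbon-nitrogen bond forms and a carbon-nitrogen bond breaks. Of a structure only the changing bonds, and which of them have an atom in common, decide on membership; 9 non-hydrogen atoms is the largest member's size. What do you have on the left? A hydrazone, built around a chain of three heavy atoms: C6, N4 and N7. C6 carries two methyl groups and a double bond to N4. N4 has N7 as its one further neighbour. N7 is a neutral nitrogen with three neighbours: N4, a methyl group and C3. And what is C3? It is the methylene end of an ethyl group, a carbon with two hydrogens and a methyl group on it, and on the left its fourth neighbour is N7. Now, where do you find C3 on the right? You find it on N4, the nitrogen next door to its old partner. One molecule goes in and one molecule comes out, with the ethyl group as the unit that changes nitrogen. C3-N7 breaks and C3-N4 forms, a shift of C3 between two adjacent atoms. What does that do to the two nitrogens? In the product, N4 bears C3, C6 and N7 and a formal plus charge, while N7 bears N4 and its methyl group and a formal minus charge, and the molecule as a whole stays neutral. The two barriers are taken from the minimum at the reactant end of the path; one level serves throughout, B3LYP-D3(BJ)/def2-SVP, for geometries and harmonic frequencies too; free energies are for an ideal gas at 1 atm, 298.15 K; in this class one molecule passes through the saddle point. A Gibbs free energy of activation adds to the electronic barrier the changes in zero-point energy, thermal enthalpy and, times minus the temperature, entropy. This step has an electronic barrier of 84.5 kcal/mol; in free energy it stands at 80.3 kcal/mol: a correction of -4.2 kcal/mol. -1.4 kcal/mol is the entropy term by itself: translation and nearly all rotation of the single molecule carry through to the saddle point unchanged. Over 49 counted steps of the class: a median correction of -1.8 kcal/mol, -3.2 kcal/mol to -1.0 kcal/mol for four in five; this step's correction lies under that range. The rule to carry over: electronic barrier less 1.8 kcal/mol gives the barrier in free energy, within 1.4 kcal/mol for at least four in five counted steps. The rule's answer for this step is 82.7 kcal/mol, the calculated barrier 80.3 kcal/mol; they part by 2.4 kcal/mol: outside the margin.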